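Which of the four computed paths that join `C=CC(=C)C` and `O=CC1CC1` into a six-membered ring has the lowest barrier, and what sets their transition states apart?

All four paths start from the same two molecules, the diene `C[C:9]([CH:7]=[CH2:6])=[CH2:3]` and the aldehyde `C1CC1[CH:2]=[O:8]`; what differs is which atoms meet and by which name each path goes. The diene has its two ends at C3 and C6. The methyl group stands on C9, which is bonded to C3, and C7 links C9 to C6. The aldehyde offers C2, which carries the cyclopropyl ring, and O8.

On the two meta paths, C3-C2 forms and C6-O8 forms, and both lead to `C[C:9]1=[CH:7][CH2:6][O:8][C@H:2](C2CC2)[CH2:3]1`. On the two para paths, C6-C2 forms and C3-O8 forms, leading to `C[C:9]1=[CH:7][CH2:6][C@H:2](C2CC2)[O:8][CH2:3]1` on the endo para path and to `C[C:9]1=[CH:7][CH2:6][C@@H:2](C2CC2)[O:8][CH2:3]1` on the exo para path. These are mirror images, and the hand drawn is arbitrary, since each para path gives both enantiomers. In all four, C2-O8 drops to a single bond, C3-C9 drops to a single bond, C6-C7 drops to a single bond, and C7-C9 rises to a double bond. Each pairing of atoms comes in two forms, one named endo and one named exo, with the same bonds changing in both.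

That leaves three open questions. How far have the two new bonds come at each transition state? How high is each barrier? Which pairing and which name go with the lowest barrier?

Progress along a path can be read from the bond orders of the forming bonds, and bond orders are Wiberg bond orders in the IAO basis, at B3LYP-D3(BJ)/def2-SVP.

Take the endo meta path, where the reacting atoms form a ring of six atoms at the transition state, as they do on all four paths. C3-C2 has covered 48% of the way to its product bond order at the transition state of the endo meta path, and C6-O8 has covered 36% of the way to its product bond order. The two forming bonds have made 42% of their change in bond order on average. The optimised structure has a synchronicity of 0.85 at the transition state of the endo meta path. Energies come next: unless something else is named, an energy here is an electronic energy at ωB97M-V/def2-TZVP on geometries from B3LYP-D3(BJ)/def2-SVP in the gas phase, and a barrier is counted from the separated molecules. In the calculation this path has a barrier of 27.9 kcal/mol in electronic energy above the separated molecules at ωB97M-V/def2-TZVP//B3LYP-D3(BJ)/def2-SVP in the gas phase on the endo meta path.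

The endo para path keeps the name and swaps the pairing, bringing C6 to C2 and C3 to O8. C6-C2 has covered 47% of the way to its product bond order at the transition state of the endo para path, and C3-O8 has covered 38% of the way to its product bond order. The two forming bonds have made 42% of their change in bond order on average. This saddle point has a synchronicity of 0.89 at the transition state of the endo para path. The path comes to a barrier of 30.6 kcal/mol in electronic energy above the separated molecules at ωB97M-V/def2-TZVP//B3LYP-D3(BJ)/def2-SVP in the gas phase on the endo para path.

The exo para path has the same pairing under the other name. C6-C2 has covered 45% of the way to its product bond order at the transition state of the exo para path, and C3-O8 has covered 38% of the way to its product bond order. The two forming bonds have made 42% of their change in bond order on average. Its saddle point has a synchronicity of 0.92 at the transition state of the exo para path. The calculation assigns this path a barrier of 31.6 kcal/mol in electronic energy above the separated molecules at ωB97M-V/def2-TZVP//B3LYP-D3(BJ)/def2-SVP in the gas phase on the exo para path.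

The exo meta path returns to C3 meeting C2 and C6 meeting O8. C3-C2 has covered 46% of the way to its product bond order at the transition state of the exo meta path, and C6-O8 has covered 35% of the way to its product bond order. The two forming bonds have made 41% of their change in bond order on average. Here the optimised structure has a synchronicity of 0.86 at the transition state of the exo meta path. The path shows a barrier of 29.5 kcal/mol in electronic energy above the separated molecules at ωB97M-V/def2-TZVP//B3LYP-D3(BJ)/def2-SVP in the gas phase on the exo meta path.

Now the verdict, starting with the two meta paths, which share a product and differ by name. The endo meta path is favoured over the exo meta path, of the paths computed, and going from the endo meta path to the exo meta path raises the barrier in electronic energy above the separated molecules at ωB97M-V/def2-TZVP//B3LYP-D3(BJ)/def2-SVP in the gas phase by 1.6 kcal/mol, from 27.9 kcal/mol to 29.5 kcal/mol. The endo meta and endo para paths share a name and differ by pairing: going from the endo meta path to the endo para path raises the barrier in electronic energy above the separated molecules at ωB97M-V/def2-TZVP//B3LYP-D3(BJ)/def2-SVP in the gas phase by 2.7 kcal/mol, from 27.9 kcal/mol to 30.6 kcal/mol. The endo para and exo meta paths differ in both respects, and the barrier in electronic energy above the separated molecules at ωB97M-V/def2-TZVP//B3LYP-D3(BJ)/def2-SVP in the gas phase on the endo para path, 30.6 kcal/mol, is higher than that on the exo meta path, 29.5 kcal/mol. Over the whole series, the lowest barrier in electronic energy above the separated molecules at ωB97M-V/def2-TZVP//B3LYP-D3(BJ)/def2-SVP in the gas phase in the series is 27.9 kcal/mol, on the endo meta path. The four paths span a range of 3.7 kcal/mol between the lowest and the highest value of the barrier in electronic energy above the separated molecules at ωB97M-V/def2-TZVP//B3LYP-D3(BJ)/def2-SVP in the gas phase in the series.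

What remains is what sets the transition states apart. Where along its path does each one stand? The transition state is central in all four paths. And how do the four reaction energies compare? In rising order of the reaction energy in electronic energy between the separate, relaxed molecules of the two sides at ωB97M-V/def2-TZVP//B3LYP-D3(BJ)/def2-SVP in the gas phase: the endo meta path, -24.8 kcal/mol, and the exo meta path, -24.8 kcal/mol, and the endo para path, -24.7 kcal/mol, and the exo para path, -24.7 kcal/mol, about the same.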